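`COC[C:8](COC)=[S+:4][O-:6].C[C:9]#[C:7]Br`

Groups first. On the sulfine side, C8 carries two identical methoxymethyl arms, each joined through its methylene carbon, and C8 is double-bonded to S4; S4 wears the formal plus and its neighbour O6 the formal minus. On the alkyne side, C9 carries a methyl group, C7 carries bromine, and these two carbons are the ends of the triple bond. The reaction as drawn: `COC[C:8](COC)=[S+:4][O-:6].C[C:9]#[C:7]Br>>COC[C:8]1(COC)[S:4][O:6][C:9](C)=[C:7]1Br`. The step drawn here, read from left to right, is a 1,3-dipolar cycloaddition of a sulfine (a thiocarbonyl oxide) to an alkyne.

Left of the arrow stand two separate molecules: the sulfine, with its three-atom unit C8, S4, O6, and the bromoalkyne, with its two-atom unit C7, C9. Right of the arrow stands one molecule, a five-membered ring of three carbons, one sulfur and one oxygen, with no formal charges anywhere. Two bonds are new on the product side. C8-C7 forms, joining the carbon with the two arms to the carbon with bromine. O6-C9 forms, joining the oxygen to the carbon with the methyl group. C8-S4 drops to a single bond. C7-C9, triple in the alkyne, is the one double bond of the ring in the product. No pair of bonded atoms comes apart in the drawing.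

The energies are electronic, in the gas phase; only the level of the energy changes: the geometries are those of B3LYP-D3(BJ)/def2-SVP; reaction energies are differences between the separate, relaxed molecules of the two sides. At B3LYP-D3(BJ)/def2-SVP this step's reaction energy is -69.8 kcal/mol; at ωB97M-V/def2-TZVP it is -59.7 kcal/mol; the shift is +10.1 kcal/mol. Over 679 counted steps of this class, the median shift is +11.6 kcal/mol and eight of ten fall between +9.0 kcal/mol and +13.7 kcal/mol; this step, one of those counted, lies inside that span. On a further step of the class, its reaction energy at B3LYP-D3(BJ)/def2-SVP plus 11.6 kcal/mol stands for the one at ωB97M-V/def2-TZVP, usually to within 2.6 kcal/mol (how far the span above reaches from its median); such a margin covers the move from one level to the other and says nothing of the error left at the second. This step by the rule: -69.8 kcal/mol plus 11.6 kcal/mol comes to -58.2 kcal/mol, against -59.7 kcal/mol at ωB97M-V/def2-TZVP, 1.5 kcal/mol away, inside the margin.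

How often such an estimate holds was counted on some computed cases of the class; for further cases it may hold less often.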